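`FC(F)(F)c1ccc(-c2cc[c:3]3c(c2)[c:5]([C:7](=[O:10])[O-:1])[n:6][o:9]3)cc1`

A: The bonds to break are C7-C5 and N6-O9, in `FC(F)(F)c1ccc(-c2cc[c:3]3c(c2)[c:5]([C:7](=[O:10])[O-:1])[n:6][o:9]3)cc1>>[O:10]=[C:7]=[O:1].FC(F)(F)c1ccc(-c2cc[c:3]([O-:9])c([C:5]#[N:6])c2)cc1`.

B: What does the drawing ask of the atoms around them?

A: The reactant carries a five-membered ring fused to a benzene ring, and that five-membered ring opens. The carboxylate carbon C7 leaves with both its oxygens as `[O:10]=[C:7]=[O:1]`, and O1-C7 rises to a double bond. C5 and N6 stay joined and end as the cyano group of `[N:6]#[C:5]c1cc(-c2ccc(C(F)(F)F)cc2)cc[c:3]1[O-:9]`. The formal negative charge stands on O1 at the start and on O9 at the end. The ring with the trifluoromethyl group is the same on both sides.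

B: So what kind of step do we call it?

A: The step drawn here, read from left to right, is a Kemp decarboxylation, in which a 1,2-benzisoxazole-3-carboxylate loses carbon dioxide as the N-O bond breaks, drawn as one step.

B: How high is the pass, then? And when we say "the barrier", which number do we mean?

A: Throughout, unless the sentence names something else, read every energy as electronic energy at ωB97M-V/def2-TZVP on geometries from B3LYP-D3(BJ)/ma-def2-SVP (with p functions on hydrogen) in a conductor-like polarizable continuum model of acetonitrile and every barrier as measured from the reactant at its lowest located minimum; the geometries were optimised in that medium too. On that footing, the step has a barrier of 27.8 kcal/mol in electronic energy above the reactant at its lowest located minimum at ωB97M-V/def2-TZVP//B3LYP-D3(BJ)/ma-def2-SVP (with p functions on hydrogen) in a conductor-like polarizable continuum model of acetonitrile.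

B: Keep those structures as they are and change only the method. What comes out?

A: Side by side, with the saddle point and the minima on both sides kept as optimised at B3LYP-D3(BJ)/ma-def2-SVP (with p functions on hydrogen), the barrier in electronic energy above the reactant at its lowest located minimum in a conductor-like polarizable continuum model of acetonitrile comes to 19.8 kcal/mol at B3LYP-D3(BJ)/ma-def2-SVP (with p functions on hydrogen), 16.9 kcal/mol at B3LYP-D3(BJ)/def2-TZVP, 23.9 kcal/mol at PBE0-D3(BJ)/def2-TZVP and 27.8 kcal/mol at ωB97M-V/def2-TZVP.

B: Now the surroundings of the anion. What happens to the barrier when we start from the gas phase and switch on dichloromethane?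

A: For that medium, the barrier, counted from the reactant at its lowest located minimum, rises by 12.2 kcal/mol on the way from the gas phase into a conductor-like polarizable continuum model of dichloromethane, at B3LYP-D3(BJ)/ma-def2-SVP (with p functions on hydrogen), both on the geometries optimised in a conductor-like polarizable continuum model of acetonitrile, in electronic energy.

B: And acetonitrile, the medium of the geometries?

A: There, the barrier, counted from the reactant at its lowest located minimum, rises by 13.5 kcal/mol on the way from the gas phase into a conductor-like polarizable continuum model of acetonitrile, at B3LYP-D3(BJ)/ma-def2-SVP (with p functions on hydrogen), both on the geometries optimised in a conductor-like polarizable continuum model of acetonitrile, in electronic energy.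

B: What about water?

A: With that continuum, the barrier, counted from the reactant at its lowest located minimum, rises by 13.8 kcal/mol on the way from the gas phase into a conductor-like polarizable continuum model of water, at B3LYP-D3(BJ)/ma-def2-SVP (with p functions on hydrogen), both on the geometries optimised in a conductor-like polarizable continuum model of acetonitrile, in electronic energy.

B: Where does the step lead once the two products stand apart?

A: The path has a reaction energy that comes to -24.7 kcal/mol in electronic energy between the minima at the two ends of the path at B3LYP-D3(BJ)/ma-def2-SVP (with p functions on hydrogen) in a conductor-like polarizable continuum model of acetonitrile. The step shows a reaction energy that comes to -25.5 kcal/mol in electronic energy between the minima at the two ends of the path at ωB97M-V/def2-TZVP//B3LYP-D3(BJ)/ma-def2-SVP (with p functions on hydrogen) in a conductor-like polarizable continuum model of acetonitrile.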